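`COC(=O)[C:6]1=[CH:7][C@@H:5]2[C@@H](C3CC3)C[C@H:1]1[O:9][C:2]2=O`

Take the two bonds that have to break, C5-C2 and C1-O9, in this reaction: `COC(=O)[C:6]1=[CH:7][C@@H:5]2[C@@H](C3CC3)C[C@H:1]1[O:9][C:2]2=O>>COC(=O)[C:6]1=[CH:1]C[C@H](C2CC2)[CH:5]=[CH:7]1.O=[C:2]=[O:9]`. The step drawn here, read from left to right, is a retro-Diels-Alder loss of carbon dioxide from the bicyclic adduct of a 2-pyrone and an alkene.

What are you looking at on the left? You have a six-membered carbon ring made of C1, C6, C7, C5 and two unlabelled carbons, and a bridge of two atoms, O9 and C2, spans it from C1 to C5. C1 and C5 are the bridgeheads, and each carries one hydrogen. C1 holds O9, while C5 holds C2, a carbonyl carbon with its own doubly bonded oxygen. Where are the substituents? C6 bears the methyl ester group and is joined by a double bond to C7, which carries one hydrogen. The remaining side of the ring runs from C5 through a carbon bearing a cyclopropyl group, and on through a methylene group to C1.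

What becomes of the bridge? It leaves as a molecule of its own: O9-C2 rises to a double bond, and C2 now bears two doubly bonded oxygens. And the ring? C5-C7 rises to a double bond, C6-C1 rises to a double bond, and C7-C6 drops to a single bond. C1 and C5, bridgeheads no longer, are now the outer carbons of a new diene running C1, C6, C7, C5, and each still bears one hydrogen. The ester group stands on the inner diene carbon C6.

Both barriers count from the reactant at its lowest located minimum, at B3LYP-D3(BJ)/def2-SVP, with geometries and harmonic frequencies of that level, as an ideal gas at 298.15 K and 1 atm; in this class one molecule passes through the saddle point. The Gibbs free energy of activation is the electronic barrier plus the changes in zero-point energy and thermal enthalpy, plus the entropy term, which is minus the temperature times the change in entropy. The electronic barrier of this step, 32.0 kcal/mol, becomes 28.8 kcal/mol in free energy: the correction amounts to -3.2 kcal/mol. By itself the entropy term is -0.8 kcal/mol: on one molecule's way to the saddle point, translation and nearly all rotation stay as they were. Counted over 244 of the class's steps, the correction has a median of -3.0 kcal/mol; the middle four fifths reach from -3.5 kcal/mol to -2.6 kcal/mol; the step told here lies inside that range. The rule to carry over: electronic barrier less 3.0 kcal/mol gives the barrier in free energy, within 0.5 kcal/mol for at least four in five counted steps. For this step the median correction gives 29.0 kcal/mol, the computed barrier 28.8 kcal/mol: a gap of 0.2 kcal/mol, inside the margin.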